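A: What can be said about this barrier before anything is computed for this molecule? I propose we read the drawings, then borrow from related reactions.

B: Then start with the drawings.

A: The reactant is `[H]/N=C1/NC(=O)C1=C`, with labels `[H]/N=[C:7]1\[C:1](=C)[C:3](=O)[NH:9]1`. It is a ring of four atoms as drawn: C7, C1, C3 and N9. C7 bears an imine nitrogen outside the ring, C1 bears a methylene end, C3 bears an oxygen. The products are `C=C=C=O` and `N=C=N`.

B: So which bonds go?

A: C7-C1 breaks, and N9-C3 breaks. The ring falls into two pieces. C3-C1 rises to a double bond, and N9-C7 rises to a double bond, which gives two cumulated chains. At the saddle point the reacting atoms form a ring of four atoms.

B: What do you borrow from, and what binds those reactions into one group?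

A: Two statements settle that.

The class is defined by the bonds that break and change their bond order (C7-C1 and N9-C3 break, and C3-C1 and N9-C7 change their bond order), by one reactant molecule and by the RGD1 data set, computed anew at B3LYP-D3(BJ)/def2-SVP; nothing else is shared by rule.

The numbers of the class are counted over the 40 reactions of this class from the RGD1 data set that we have computed anew, each with a path of our own that joins its two ends.

B: Geometry before energy, please. How long are the two breaking bonds at those saddle points?

A: The collection shows a median C7-C1 length of 1.87 Å at the transition states of the class and a median N9-C3 length of 2.20 Å. For the second bond the spread runs from a 10th-percentile N9-C3 length of 1.61 Å to a 90th-percentile N9-C3 length of 2.51 Å.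

B: And what did that give for our molecule, once its own saddle point was located?

A: For one bond, the class card's estimate of 1.85 Å for C7-C1 at the transition state, made without this reaction, came out 0.54 Å too short. For the other, the class card's estimate of 2.26 Å for N9-C3 at the transition state, made without this reaction, came out 0.49 Å too long. The optimised saddle point itself has C7-C1 at 2.39 Å and N9-C3 at 1.77 Å at the transition state.

B: Lengths of unlike bonds are awkward to set side by side. Which of the two has come further?

A: A convention is needed here: the bond orders are of Wiberg's kind, in the IAO basis, at B3LYP-D3(BJ)/def2-SVP. On that measure, at the transition state, C7-C1 is further along than N9-C3. As for the place on the path, the transition state is late.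

B: Now the energies. State your conventions.

A: In short, what follows is electronic energy at ωB97M-V/def2-TZVP on geometries from B3LYP-D3(BJ)/def2-SVP in the gas phase wherever nothing else is named, with each barrier counted from the minimum at the reactant end of the path. The anchor is a median barrier of the class of 51.0 kcal/mol in electronic energy above the minimum at the reactant end of the path. Toward the top of the distribution stands a 90th-percentile barrier of the class of 75.7 kcal/mol.

B: What was the estimate for this molecule, and how did it do?

A: Here the class card's estimate of 50.1 kcal/mol for the barrier in electronic energy above the minimum at the reactant end of the path at ωB97M-V/def2-TZVP//B3LYP-D3(BJ)/def2-SVP in the gas phase, made without this reaction, came out 22.2 kcal/mol too low.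

B: How does such an estimate do across the collection?

A: The count yields a mean absolute error of 11.5 kcal/mol for the card's own estimate of the barrier in electronic energy (the median of the other members), each member left out in turn.

B: And the molecule's own numbers?

A: The path from ring to fragments ends with a reaction energy of 46.9 kcal/mol in electronic energy between the minima at the two ends of the path at ωB97M-V/def2-TZVP//B3LYP-D3(BJ)/def2-SVP in the gas phase. For the climb, the calculation finds a 72.3 kcal/mol barrier in electronic energy above the minimum at the reactant end of the path at ωB97M-V/def2-TZVP//B3LYP-D3(BJ)/def2-SVP in the gas phase.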